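`C[C@@H:1]1[CH:5]=[C:6]([N+](=O)[O-])[CH2:4][N:2]=[N:9]1>>C/[CH:1]=[CH:5]/[C:6]([N+](=O)[O-])=[CH2:4].[N:2]#[N:9]`

`C[C@@H:1]1[CH:5]=[C:6](C(F)(F)F)[CH2:4][N:2]=[N:9]1>>C/[CH:1]=[CH:5]/[C:6](C(F)(F)F)=[CH2:4].[N:2]#[N:9]`

One class holds both reactions shown: taken from left to right as drawn, either one is a retro-Diels-Alder loss of dinitrogen from a 3,6-dihydropyridazine to a diene.

Both reactions make the same cut. In the nitro member and the trifluoromethyl member alike, a six-membered ring of C1, C5, C6, C4, N2 and N9 stands on the left-hand side, and an open-chain diene plus a molecule of dinitrogen stand on the right-hand side. Two ring bonds are gone on the right: C1-N9 breaks and C4-N2 breaks. That frees N2 and N9 from carbon, and N2-N9, drawn double in the ring, is drawn triple in dinitrogen. Along the carbons, C1-C5 rises to a double bond, C6-C4 rises to a double bond, and C5-C6 drops to a single bond. The one group that is changed sits on C6: a nitro group in the nitro member, a trifluoromethyl group in the trifluoromethyl member. It is attached to C6 on both sides of each reaction. C6 is itself one of the atoms whose bonds change: it shares its double bond with C5 on the left-hand side and with C4 on the right-hand side. C4, the carbon that parts from N2, is its direct neighbour. C1, the carbon that parts from N9, is two bonds from C6, with C5 between them.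

The structures of reactants and products were optimised once, at B3LYP-D3(BJ)/def2-SVP, and their harmonic frequencies come from that level too; lower means more negative or less positive, and a lower member is named only where the two differ by more than 1.0 kcal/mol; a reaction energy is, for both members, the difference between the separate, relaxed molecules of the two sides, left-hand side subtracted from right-hand side; the level B3LYP-D3(BJ)/def2-SVP and the gas phase are common to the four reaction energies; the conditions behind a free energy are an ideal gas at 1 atm for each molecule, and 298.15 K; one molecule ends as two in both reactions: translation and rotation are gained at the cost of vibration, a gain of entropy that the free energy counts and the electronic energy does not.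

For the reaction energy in electronic energy the calculation returns -29.5 kcal/mol for the nitro member and -31.0 kcal/mol for the trifluoromethyl member: a difference of 1.5 kcal/mol, and the trifluoromethyl member lies lower.

The nitro member's reaction energy in free energy amounts to -44.4 kcal/mol, the trifluoromethyl member's to -45.6 kcal/mol; the trifluoromethyl member's reaction energy is the lower of the two, by 1.2 kcal/mol.

Run the trifluoromethyl member's reaction forwards and the nitro member's backwards, on paper: the energy of that exchange is the trifluoromethyl member's reaction energy less the nitro member's.

As the kind of energy changes, the nitro member's reaction energy shifts by -14.9 kcal/mol, the trifluoromethyl member's by -14.6 kcal/mol; that takes the difference from -1.5 kcal/mol to -1.2 kcal/mol: a change of 0.3 kcal/mol.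

For 315 pairs from 253 reactions of the class, a pair's difference changes by a median of 0.4 kcal/mol, against 14.8 kcal/mol for a reaction energy alone, both as sizes; in eight pairs out of ten the change is 0.8 kcal/mol or less; of 240 pairs with a lower member in electronic energy, that member is still the lower in free energy in 216, the other one in none, and the call is too close in 24; this pair was itself counted.

If a further pair from the class is to be judged, the difference in electronic energy serves as the estimate in free energy, to within 0.8 kcal/mol eight times out of ten; the lower member stays the lower in 216 of 240 pairs that can be ranked; one reaction energy alone shifts by 14.8 kcal/mol in the median, at least double the 0.4 kcal/mol of a difference; whether the harmonic treatment is right in itself, these counts do not say.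

In this pair the difference changes by 0.3 kcal/mol, within the rule's 0.8 kcal/mol; in electronic energy as in free energy, the lower reaction energy belongs to the trifluoromethyl member.

How often such an estimate holds was counted on some computed cases of the class; for further cases it may hold less often.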